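As drawn, the nitrile oxide `CC[C:2]#[N+:1][O-:4]` has a chain of three labelled atoms: C2, N1 and O4. C2 carries the ethyl group, N1 bears the positive formal charge and O4 the negative one. The alkene `C/[CH:9]=[CH:7]/C(F)(F)F` has a methyl group on C9 and a trifluoromethyl group on C7, and these two groups stand trans across the double bond. Each alkene carbon also carries one hydrogen.

Two orientations are open to this pair. In path 1, `CC[C:2]#[N+:1][O-:4].C/[CH:9]=[CH:7]/C(F)(F)F>>CC[C:2]1=[N:1][O:4][C@H:7](C(F)(F)F)[C@H:9]1C`, C2-C9 and O4-C7 form. In path 2, `CC[C:2]#[N+:1][O-:4].C/[CH:9]=[CH:7]/C(F)(F)F>>CC[C:2]1=[N:1][O:4][C@H:9](C)[C@H:7]1C(F)(F)F`, C2-C7 and O4-C9 form. Both products contain a ring of five atoms, made up of C2, N1, O4 and the two former alkene carbons, and on either path C9-C7 drops to a single bond and C2-N1 drops to a double bond. Path 1 places the trifluoromethyl group on the ring carbon bonded to O4, and path 2 places the methyl group there.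

The forecaster reasoned that C2 would prefer the alkene carbon with the smaller group. It reasoned that the oxygen end would tolerate a large neighbour better. That pairing should give C2-C9 and O4-C7. The forecaster argued that the pull of the trifluoromethyl group should also leave C9 as the better acceptor for the carbon end of the dipole, a premise that is probably mistaken, since the nucleophilic end of a nitrile oxide is the oxygen. Path 2 would then set C2 against the trifluoromethyl carbon and, on that premise, work against the polarisation of the alkene. The forecaster judged that both effects would be moderate on an alkene with a group at each end. The forecaster expected that path 1 would have the lower barrier, and it guessed a definite size for the gap.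

Unless something else is named, an energy here is an electronic energy at ωB97M-V/def2-TZVP on geometries from B3LYP-D3(BJ)/def2-SVP in the gas phase and a barrier is counted from the separated molecules. On the order of the two barriers, the blind forecast that path 1 would have the lower barrier does not hold: the barrier in electronic energy above the separated molecules at ωB97M-V/def2-TZVP//B3LYP-D3(BJ)/def2-SVP in the gas phase on path 2, 11.9 kcal/mol, is lower than that on path 1, 14.7 kcal/mol. The blind forecast of 2.0 kcal/mol for the gap by which path 1 would lie below the other, both barriers taken in electronic energy above the separated molecules at ωB97M-V/def2-TZVP//B3LYP-D3(BJ)/def2-SVP in the gas phase, came out 4.8 kcal/mol too large.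

Each path can now be followed to its saddle point, where the reacting atoms form a ring of five atoms. The bond orders are of Wiberg's kind, in the IAO basis, at B3LYP-D3(BJ)/def2-SVP. The optimised structure on the first route shows C2-C9 at 2.17 Å and O4-C7 at 2.30 Å at the transition state of path 1. C2-C9 stands at 32% of its change in bond order, and O4-C7 stands at 24% of its change in bond order.

The second route has C2-C7 at 2.25 Å and O4-C9 at 2.24 Å at the transition state of path 2. C2-C7 stands at 29% of its change in bond order, and O4-C9 stands at 27% of its change in bond order. Placed along their reaction coordinates, the transition state is early in both paths.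

Path 2 is favoured over path 1, of the paths computed. Expressed as one number, the barrier in electronic energy above the separated molecules at ωB97M-V/def2-TZVP//B3LYP-D3(BJ)/def2-SVP in the gas phase of path 1 lies 2.8 kcal/mol above that of path 2. At the product end of each path, the reaction energy in electronic energy between the separate, relaxed molecules of the two sides at ωB97M-V/def2-TZVP//B3LYP-D3(BJ)/def2-SVP in the gas phase on path 1, -48.0 kcal/mol, is higher than that on path 2, -49.8 kcal/mol. The two saddle points can also be read at the geometry's own level, where the barrier in electronic energy above the separated molecules at B3LYP-D3(BJ)/def2-SVP in the gas phase on path 1, 10.1 kcal/mol, is higher than that on path 2, 7.0 kcal/mol.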